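`[Au+:2]<-1(<-[C:1](C)#[C:5]1c1cc(c(cc1[NH2:4])COc1c2c(cncc2)ccc1)Cl)<-[P:3](C(C)(C)C)(C)C(C)(C)C`

A: The organic partner is an aniline, and Au2 holds its alkyne side-on, through C1 and C5.

B: Let us see the whole step.

A: Here it is: `[Au+:2]<-1(<-[C:1](C)#[C:5]1c1cc(c(cc1[NH2:4])COc1c2c(cncc2)ccc1)Cl)<-[P:3](C(C)(C)C)(C)C(C)(C)C>>[Au:2]([C:5]1=[C:1](C)[NH2+:4]c2cc(c(cc21)Cl)COc1c2c(ccc1)cncc2)<-[P:3](C(C)(C)C)(C)C(C)(C)C`

B: The step is the closure of a five-membered ring by a neighbouring heteroatom on a gold-bound alkyne.

A: C5 sits on the aromatic ring, on the carbon next to the one carrying N4, and C1 bears a methyl group.

B: At the start Au2 carries di-tert-butylmethylphosphine.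

A: The source of structures and energies is a neural network potential, OrbMol v2.

B: The same aromatic ring also carries a chlorine atom and, on the neighbouring carbon, a methylene group. An oxygen atom links that methylene to an isoquinoline.

A: In the drawing, the isoquinoline nitrogen and the chlorine stay apart from the metal throughout.

B: The whole is a cation with one charge, taken without a counterion.

A: Now the atoms that move. As the drawing has it, C1-N4 forms, and Au2-C1 breaks.

B: The new ring holds N4, C1, C5 and the aromatic carbons that carry N4 and C5. The product has an indole skeleton, with the methyl group on C1, and N4 keeps its hydrogens.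

A: Gold ends on C5, with the phosphine as its other partner.

B: The drawing gives only the ends of the step. How far has Au2 moved from C1 by the time N4 arrives?

A: Au2-C1 goes from 2.32 Å in the first minimum to 2.75 Å at the transition state and to 3.07 Å in the second minimum. At the transition state C1-N4 is 2.32 Å, in the second minimum 1.52 Å.

B: What happens on the other alkyne carbon?

A: Au2-C5 is 2.30 Å in the first minimum, 2.11 Å in the transition structure and 2.07 Å in the second minimum.

B: And how does the alkyne unit itself change along the way?

A: C5-C1 moves from 1.22 Å in the first minimum to 1.26 Å in the transition structure and to 1.33 Å in the second minimum. At the transition state the angle Au2-C5-C1 comes to 107°; it is 75° in the first minimum and 128° in the second minimum.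

B: Does the phosphine keep its place on gold?

A: In the first minimum Au2-P3 is 2.31 Å, at the saddle point 2.31 Å, in the second minimum 2.33 Å. The angle P3-Au2-C5 goes from 174° at the transition state to 178° in the second minimum.

B: That leaves the energies. What does the step cost, and where does it end?

A: OrbMol v2 was fitted to ωB97M-V/def2-TZVPD; a small network trained at that level on like steps corrected the electronic energies.

B: Zero-point energy is left out of the electronic energies.

A: The scale is gas-phase electronic energy, from the starting minimum.

B: The path crosses a saddle point 15.7 kcal/mol above the start.

A: The barrier comes from a single initial conformer.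

B: The second minimum sits 4.4 kcal/mol below the first.

A: That leaves 20.1 kcal/mol for the reverse step.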